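`CC(=O)Oc1cn[c:6]([N:9]=[N+:1]=[N-:4])[n:3]c1`

The question is which bonds change when the azide group of this pyrimidine reacts in the step drawn below, and how high the barrier of that step is.

C6 carries the azide group, bonded through N9, and N3 is a ring nitrogen bonded directly to C6. The azide chain runs N9, N1, N4, with a formal plus charge on N1 and a formal minus charge on N4. The reactant's ring is a pyrimidine: six atoms, two of them nitrogen. Two ring nitrogens flank C6, so the azide chain has a ring nitrogen on either side, and the drawn product uses N3. The ester group, an acetate bonded through its oxygen, stands on the ring carbon para to C6 and touches none of the labelled atoms. The step as drawn is `CC(=O)Oc1cn[c:6]([N:9]=[N+:1]=[N-:4])[n:3]c1>>CC(=O)Oc1cn[c:6]2[n:9][n:1][n:4][n:3]2c1`.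

Only one molecule takes part, and no hydrogen moves. The product is bicyclic: a five-membered ring shares an edge with the six-membered ring. The atoms of the new ring are C6, N9, N1, N4 and N3, and the two rings share C6 and N3. The end of the azide chain, N4, must therefore bond to N3. One bond forms, N3-N4, and none breaks as drawn. N3 has two ring neighbours in the reactant and three in the product. The formal charges of the azide group are gone in the drawn product, which carries none. The unlabelled ring nitrogen keeps its two ring neighbours on both sides of the arrow, and the ester group stands unchanged on its ring carbon.

Energies are electronic, at B3LYP-D3(BJ)/def2-SVP; the barrier is counted from the minimum at the reactant end of the path; each number in a solvent rests on single points at the gas-phase geometries and is set against the gas phase; 0.5 kcal/mol or less counts as about the same. For this ring closure the calculation finds a barrier of 24.8 kcal/mol in the gas phase. In the conductor-like model acetonitrile lowers the barrier by 1.7 kcal/mol and toluene lowers it by 0.8 kcal/mol. In SMD acetonitrile lowers the barrier by 2.6 kcal/mol and toluene lowers it by 1.5 kcal/mol. Between the conductor-like model and SMD the barrier differs most for acetonitrile: by 0.9 kcal/mol, SMD's being the lower. By charge is meant the IAO charge. The labelled atoms are the ring carbon C6, the ring nitrogen N3 and the azide nitrogens N9, N1 and N4: N3-N4 forms, C6-N9 gains double-bond character and N1-N4 falls in bond order. Signs aside, the labelled atoms bear 0.38 e less charge at the transition state than at the reactant end of the path. In every 100 steps computed alike whose labelled atoms bear over 0.10 e less charge, signs aside, at the transition state, acetonitrile in the conductor-like model lowers the barrier in 31, raises it in 33 and leaves it about the same in 36: this step belongs to the 31 with the lower barrier; in SMD acetonitrile lowers this step's barrier.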